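The forecaster could see the two drawn molecules, the products, the list of bonds that change, and the method to be used. No computed energy or length was in view. The reaction as drawn is `O[CH:4]=[CH2:7].C[CH2:5][CH2:9]N>>C/[CH:5]=[CH:9]/N.O[CH2:4][CH3:7]`. Partner A is `C[CH2:5][CH2:9]N`, which bears C9, C5, H5 and H9, and partner B is `[CH2:7]=[CH:4]O`, which bears C4 and C7. Two hydrogens move across. H9 leaves C9, the carbon that carries the amino group, and goes to C4, the carbon that carries the hydroxyl group. H5 leaves C5 and goes to C7, the methylene end of the double bond. On the drawing C9-C5 rises to a double bond and C4-C7 drops to a single bond. The reacting atoms form a ring of six atoms at the saddle point.

The forecaster reasoned that six electrons moving round such a ring make an allowed group transfer. It thought that carbon-hydrogen bonds are strong and unpolarised, so the climb should be very high for plain hydrocarbons. The forecaster argued that the amino group would let H9 leave in a hydride-like way toward C4, and that the nitrogen lone pair would stabilise the new double bond. It reasoned that the hydroxyl group would push electron density onto C7, so that C7 should be the natural place for a proton-like H5. The forecaster concluded that these substituents would bring the barrier down from the hydrocarbon case, but that it would stay very large. The forecaster judged the two sides of the equation to be roughly balanced in energy, so the saddle point should lie in the middle of the path. For H9 it expected two partial bonds of comparable length, and it guessed that the forming one would be somewhat the longer of the two. H9 was expected to be still fairly close to C9.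

Now to the geometry. At C4, the optimised structure has C4-H9 at 1.28 Å at the transition state, against C4-H9 at 1.10 Å at the product end of the path. For this new bond, the blind forecast of 1.50 Å for C4-H9 at the transition state came out 0.22 Å too long. On the other side of the same hydrogen, the calculation finds H9-C9 at 1.49 Å, starting from H9-C9 at 1.11 Å at the reactant end of the path. The blind forecast of 1.32 Å for H9-C9 at the transition state came out 0.17 Å too short. The second hydrogen sits with H5-C5 at 1.26 Å and C7-H5 at 1.57 Å.

How far have the bonds come? A word on definitions: charges are IAO charges and bond orders are Wiberg bond orders in the IAO basis, at B3LYP-D3(BJ)/def2-SVP. For the H9 pair, C4-H9 has covered 60% of the way to its product bond order at the transition state, and H9-C9 has covered 62% of the way to its product bond order. For the H5 pair, C7-H5 has covered 35% of the way to its product bond order, and H5-C5 has covered 36% of the way to its product bond order. Over the whole ring, the four forming and breaking bonds have made 48% of their change in bond order on average. As to where the saddle point lies, the blind forecast that the transition state would be central holds: the saddle point is central.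

What remains is the height of the climb. The convention for the energies is this: barriers are counted from the complex of the two partners; unless something else is named they are given in electronic energy, in the gas phase, at M06-2X/def2-TZVP//B3LYP-D3(BJ)/def2-SVP. From end to end the step comes with a -3.4 kcal/mol reaction energy in electronic energy between the minima at the two ends of the path at M06-2X/def2-TZVP//B3LYP-D3(BJ)/def2-SVP in the gas phase. Part of the price is bending the two molecules into shape, where the electronic distortion energy of partner B at B3LYP-D3(BJ)/def2-SVP in the gas phase, 24.6 kcal/mol, is smaller than that of partner A, 48.8 kcal/mol. Against that stands an electronic interaction energy of -28.3 kcal/mol between the two distorted partners at the transition state at B3LYP-D3(BJ)/def2-SVP in the gas phase. Counted from free molecules, the computed result is a barrier of 45.0 kcal/mol in electronic energy above the separated molecules at B3LYP-D3(BJ)/def2-SVP in the gas phase. The final number for the step is a barrier of 57.9 kcal/mol in electronic energy above the complex of the two partners at M06-2X/def2-TZVP//B3LYP-D3(BJ)/def2-SVP in the gas phase. On that height, the blind forecast of 48.0 kcal/mol for the barrier in electronic energy above the complex of the two partners at M06-2X/def2-TZVP//B3LYP-D3(BJ)/def2-SVP in the gas phase came out 9.9 kcal/mol too low.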